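Begin at the reactant end of the path, before any bond has started to change. What do you have in front of you? This reaction: `COC(=O)[C:2]1=[C:4](c2cccc(Cl)c2)[C@H:5]2O[C@@H:6]1[CH:8]=[CH:9]2>>COC(=O)[c:2]1[c:4](-c2cccc(Cl)c2)[cH:5]o[cH:6]1.[CH:9]#[CH:8]`. The step drawn here, read from left to right, is a retro-Diels-Alder loss of an alkyne from a 7-oxanorbornadiene to a furan.

Take the left-hand structure atom by atom. Count its rings and you find a six-membered ring of carbons, two opposite members of which are joined through a single oxygen atom. Now the labels. C2 and C4 are joined by a double bond. C5 and C6 are the two carbons that carry the oxygen, and each of them bears one hydrogen. C8 and C9 are joined by another double bond, and each of them bears one hydrogen as well. C9 is bonded to C5, and C8 is bonded to C6.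

What sits on the reacting atoms, and what sits next to them? C2 bears a methyl ester group, and C2 is bonded to C6. C4 bears a chlorophenyl ring, with the chlorine meta to the point of attachment, and C4 is bonded to C5. You will find no substituent on C8 or C9, and none beyond hydrogen on C5 or C6.

Which bonds have to change on the way to the right-hand side? Two bonds break: C5-C9 and C6-C8. Does any new bond form between atoms that were apart? None does, and four other bonds change their order. C8-C9 rises to a triple bond, and that unit leaves as ethyne, `C#C`. C5-C4 gains double-bond character, and C2-C6 gains it too. C4-C2 drops to a single bond. What stays behind is the furan `COC(=O)[c:2]1[cH:6]o[cH:5][c:4]1-c1cccc(Cl)c1`, its ring made of C2, C4, C5, C6 and the oxygen. Where do the groups end up? The ester group stays on C2 and the chlorophenyl ring stays on C4, so in the furan the two substituents stand on adjacent carbons, while the two carbons bonded to the oxygen each keep their hydrogen.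

Energies are electronic, at B3LYP-D3(BJ)/def2-SVP in the gas phase, counted from the minimum at the reactant end of the path; how far a bond has come means the share made of its change in Wiberg bond order between the path's two ends. 37.7 kcal/mol up to the saddle point, +10.2 kcal/mol from end to end of the path. The saddle point has C5-C9 at 2.22 Å (bond order 0.36) and C6-C8 at 2.08 Å (bond order 0.42). At the saddle point the two breaking bonds have come 60% of their way on the mean; its class, 90 steps computed alike, has a median of 60%, with eight of ten from 59% to 62%: this step lies at that median. Of these steps the half with a reaction energy of +11.2 kcal/mol or under has its saddle points at a median of 60%, the other half at 61%: in this class the two halves do not part clearly; this step is of the less uphill half. Taken class by class, 87 classes computed alike: the classes' saddle points lie at a median of 27% in the third with the most downhill median reaction energies (-107.9 kcal/mol to -31.5 kcal/mol), 39% in the middle third, 51% in the third at the uphill end (-9.5 kcal/mol to +39.7 kcal/mol); this step's class, at +11.2 kcal/mol, belongs to the last third; for related steps textbooks know this direction, the more downhill the earlier the saddle point, as the Hammond postulate.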